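What sits on the reacting atoms? The step as drawn is `c1(C)cccc(Nc2nc(-c3ccnc([C:8]#[CH:6])c3)cs2)c1.C1CCC([N:5]=[N+:3]=[N-:2])CC1>>n1c(scc1-c1ccnc(-[c:8]2[cH:6][n:2][n:3][n:5]2C2CCCCC2)c1)Nc1cccc(C)c1`. The alkyne carbon C8 carries the pyridine ring, and C6 carries only hydrogen. N5 carries the cyclohexyl group, N2 is the terminal nitrogen of the azide, and N3 stands between them. This is a cycloaddition of an azide to a terminal alkyne that gives the 1,5-triazole. Two bonds must form, C6-N2 and C8-N5, and both close the triazole ring.

What can be said before any number is known? The forecaster was shown the drawings, the bonds that change, the method and what was asked, but no number. The forecaster reasoned that bending both the azide and the alkyne would cost a large price, and that the gain from the new ring would appear only after the barrier. It expected the pyridine ring to lower the barrier slightly, since that ring should make the alkyne a better acceptor. The forecaster expected the approach of the cyclohexyl group to the ring-bearing carbon to raise the energy of this orientation. The forecaster mistook N2 for the nucleophilic end, which in an azide is the substituted nitrogen, here N5, and it expected attack at C6 to make C6-N2 the more advanced bond. C8-N5 was expected to be the less advanced bond, since N5, on that mistaken premise, should be the less nucleophilic end, and the two groups beside it should get in its way. Both energies and geometries are those of the neural network potential OrbMol v2. The potential was fitted to ωB97M-V with def2-TZVPD. Geometries and energies both carry a correction from a small network trained on like steps at the potential's target DFT level.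

What, then, are the distances at the saddle point? C6-N2 in the transition state, 2.06 Å, is shorter than C8-N5, 2.19 Å. On C6-N2, the blind guess of 2.03 Å for C6-N2 at the saddle point ended up 0.03 Å too short. The forecast of 2.28 Å for C8-N5 ended up 0.09 Å too long.

How much bond exists at those distances? GFN2-xTB supplied both the charges and the Wiberg bond orders. The saddle point has a bond order of 0.32 for C6-N2 at the saddle point beside a bond order of 0.23 for C8-N5. And the bonds inside each partner? They carry a bond order of 2.52 for C6-C8, a bond order of 1.50 for N5-N3 and a bond order of 2.03 for N3-N2. What do the finished bonds look like, for comparison? The calculation gives C6-N2 measuring 1.35 Å at the end of the path and a C8-N5 distance of 1.36 Å at the path's product end.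

All of this is geometry, and the height of the barrier is a separate question. The scale is gas-phase electronic energy, from the two partners' complex. How high, then? The step needs a 23.9 kcal/mol barrier. The blind forecast of 24.0 kcal/mol for the barrier proved 0.1 kcal/mol too high. Where does the step finish? The computation shows a -69.1 kcal/mol reaction energy, from one end of the path to the other. Just one starting conformer and arrangement of the partners was followed.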